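The forecaster saw the two drawn molecules, the product, the bonds that change, and the shape asked for: a ring of six reacting atoms, exo, with the enal s-cis. It saw no energy, no distance and no bond order. The whole step reads `C1C[C:6]([CH:3]=[CH2:9])=[CH:7]C1.O=C[CH:1]=[CH2:2]>>O=C[C@@H:1]1[CH2:9][CH:3]=[C:6]2CCC[C@H:7]2[CH2:2]1`. For the names used below, partner A is `[CH2:9]=[CH:3][C:6]1=[CH:7]CCC1`, which bears C3, C6, C7 and C9, and partner B is `[CH2:2]=[CH:1]C=O`, which bears C1 and C2. As drawn, C9-C1 forms and C7-C2 forms, and these two new bonds close a six-membered ring onto the five-membered ring that is already there. C3-C6 rises to a double bond, while C9-C3, C6-C7 and C1-C2 each drop to a single bond.

From these structures the forecaster reasoned that the aldehyde group should make C2 the electrophilic end of the enal. It thought that C7 would be the most nucleophilic carbon of the four-carbon array, because it sits next to the alkyl-bearing C6. The forecaster concluded that C7-C2 should be the tighter of the two contacts at the saddle point, and that C9-C1 should still be long there. For the height of the climb, the forecaster argued that no cost should arise for bringing the four-carbon array into a reactive arrangement, since the ring fusion was mistakenly thought to fix it; in fact the C3-C6 single bond lies outside the only ring of partner A and can rotate. It reasoned that the exo, s-cis path should lie somewhat above the best channel. With one contact tight, the other long and C1 hardly pyramidal in its view, the forecaster expected an early transition state.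

The optimised saddle point can be taken one bond after the other. At the ring carbon it shows a C7-C2 distance of 2.05 Å at the transition state. On this contact, the forecast of 2.10 Å for C7-C2 came out 0.05 Å too long, which counts as a hit. At the methylene end of partner A the same structure has a C9-C1 distance of 2.51 Å. The forecast of 2.52 Å for C9-C1 came out 0.01 Å too long, which counts as a hit. For reference, the finished ring carries a C7-C2 distance of 1.54 Å at the product end of the path and a C9-C1 distance of 1.56 Å.

How far the bonding itself has come needs a convention: charges are IAO charges and bond orders are Wiberg bond orders in the IAO basis, at B3LYP-D3(BJ)/def2-SVP. By that count, C7-C2 stands at 47% of its change in bond order at the transition state, and C9-C1 stands at 25% of its change in bond order. The calculation also has it that on average the two forming bonds stand at 36% of their change in bond order. Regarding the place of the saddle point on the path, the blind forecast that the transition state would be early holds: the transition state is early. Charge has moved between the two molecules as well: partner A has given up 0.15 e of charge at the transition state.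

The energy comes next, and its convention is stated once: what follows is electronic energy at ωB97M-V/def2-TZVP on geometries from B3LYP-D3(BJ)/def2-SVP in the gas phase wherever nothing else is named, with each barrier counted from the separated molecules. This step's numbers are for its exo transition state, which lies above the endo one. At the level of the geometries, the climb can be divided between the molecules: the electronic distortion energy of partner A at B3LYP-D3(BJ)/def2-SVP in the gas phase, 18.7 kcal/mol, is larger than that of partner B, 11.2 kcal/mol. Against these costs stands an electronic interaction energy of -19.2 kcal/mol between the two distorted partners at the transition state at B3LYP-D3(BJ)/def2-SVP in the gas phase. The surroundings were varied too; going from the gas phase to the SMD (solvation model based on density) continuum model of toluene at B3LYP-D3(BJ)/def2-SVP, in electronic energy, moves the barrier, counted from the separated molecules, by 0.6 kcal/mol, which counts as about the same. Across the functionals that were tried, the barrier in electronic energy above the separated molecules in the gas phase, always with the saddle point and the minima on both sides as optimised at B3LYP-D3(BJ)/def2-SVP, comes to 10.6 kcal/mol at B3LYP-D3(BJ)/def2-SVP, 19.3 kcal/mol at B3LYP/6-31G(d), 11.3 kcal/mol at PBE0-D3(BJ)/def2-TZVP, 17.8 kcal/mol at ωB97X-D/def2-TZVP and 17.6 kcal/mol at ωB97M-V/def2-TZVP. As to the height of the climb, the blind forecast of 16.5 kcal/mol for the barrier in electronic energy above the separated molecules at ωB97M-V/def2-TZVP//B3LYP-D3(BJ)/def2-SVP in the gas phase came out 1.1 kcal/mol too low, which counts as a hit.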